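`O=[C:5]([CH:8]=[N+:6]=[N-:2])[CH2:3]C1CC1`

C3-C8 to be made, C3-C5 and C8-N6 to be broken: these are the bonds at stake in `O=[C:5]([CH:8]=[N+:6]=[N-:2])[CH2:3]C1CC1>>[N:2]#[N:6].O=[C:5]=[CH:8][CH2:3]C1CC1`. The step drawn here, read from left to right, is a Wolff rearrangement.

What is the reactant? It is a diazo ketone. C5 is the carbonyl carbon, with a double bond to oxygen and single bonds to two carbons, C3 and C8. C8 is the diazo carbon: it bears one hydrogen and has a double bond to N6. N6 carries the formal positive charge and has a double bond to N2, which carries the formal negative charge.

What sits at C3? This is a methylene carbon with two hydrogens. Its remaining bond leads to a cyclopropane ring, a ring of three carbons, and none of the bonds of that ring changes in this step.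

What happens at the nitrogen end? C8-N6 breaks, and N6 and N2 leave as dinitrogen, `[N:2]#[N:6]`. N6-N2, drawn double in the reactant, is drawn triple in that molecule, and neither nitrogen carries a formal charge there.

What happens at the carbons? C3-C5 breaks and C3-C8 forms in the same step, which moves the methylene carbon, with its ring, from C5 to C8. C5-C8 rises to a double bond.

What is new in the product? The organic product, `O=[C:5]=[CH:8][CH2:3]C1CC1`, is a ketene: C5 now bears two double bonds, one to oxygen and one to C8, and C8 bears its hydrogen and C3.

Both barriers are electronic energies in the gas phase, counted from the reactant at its lowest located minimum, on geometries from B3LYP-D3(BJ)/def2-SVP. This step's barrier is 43.3 kcal/mol at B3LYP/def2-SVP and 43.2 kcal/mol at B3LYP-D3(BJ)/def2-SVP: it moves by -0.1 kcal/mol. The class's own record, 97 steps computed alike: a median move of 0.0 kcal/mol, eight of ten from -0.7 kcal/mol to +0.8 kcal/mol: this step lies inside that span. A small median move, 0.0 kcal/mol: on a next step of this class computed alike allow for 0.8 kcal/mol around the barrier at B3LYP/def2-SVP with the median added: so near the sum came to the barrier at B3LYP-D3(BJ)/def2-SVP in eight of ten or more of these steps. For this step the sum is 43.3 kcal/mol and the barrier at B3LYP-D3(BJ)/def2-SVP 43.2 kcal/mol: 0.1 kcal/mol apart, within the allowance. B3LYP-D3(BJ)/def2-SVP puts this step's barrier too high: on the same geometries ωB97M-V/def2-TZVP gives 33.2 kcal/mol.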